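The problem: `O[N-:4]/[NH+:7]=[N:9]\[CH2:5][CH3:1]>>O[N:4]([NH:7][N:9]=[CH2:5])[CH3:1]`. How high is the barrier of this step, and is its transition state early, central or late? The convention for the answer is this: unless something else is named, an energy here is an electronic energy at B3LYP-D3/TZVP in the gas phase, and a barrier is counted from the reactant as the data set optimised it on its own. The energies are the RGD1 data set's own, at B3LYP-D3/TZVP; the set assigned the saddle point to this reaction with a trained classifier and reports no path followed from it at a DFT level; bond orders and charges are ours, at B3LYP-D3(BJ)/def2-SVP on the data set's geometries. The data set lists this step in the opposite direction: the side told here as the reactant is the one that it lists as the product, and the barrier told here is counted from the data set's own energies of the saddle point and of that side.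

I read the reactant `[CH3:1][CH2:5]/[N:9]=[NH+:7]\[N-:4]O` before anything else. It is a chain. An ethyl group, C1 bonded to C5, hangs on N9. N9 is drawn with a double bond to N7, and N7 bears a hydrogen and a positive formal charge. N7 is bonded to N4, which bears the negative formal charge and the hydroxyl group. I take that as fixed.

Now the product `[CH2:5]=[N:9][NH:7][N:4]([CH3:1])O`. The methyl carbon C1 sits on N4. C5 is a terminal methylene with a double bond to N9. N7 keeps its hydrogen, and no formal charges are drawn. One molecule on each side, so this is a rearrangement within one skeleton.

Which bonds change? C1-C5 breaks. C1-N4 forms. Those are the two that the drawings demand for the methyl group. C5-N9 rises to a double bond, and N7-N9 drops to a single bond. I commit to this list.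

Which atoms make up the reacting ring? I count C1, C5, N9, N7, N4, and then C1 again. That is a ring of five atoms at the saddle point, with the methyl carbon held between C5 and N4.

How does the methyl carbon sit between its two partners there? The calculation places 2.26 Å for C1-C5 and 2.28 Å for C1-N4 at the transition state.

What do the bond orders say about the same picture? A definition is needed here: by bond order is meant the Wiberg bond order in the IAO basis, by charge the IAO charge, at B3LYP-D3(BJ)/def2-SVP on the data set's geometries. The calculation gives C1-C5 with a bond order of 0.41 at the transition state and C1-N4 with a bond order of 0.45. On the share of each change: C1-C5 has made 60% of its change in bond order, and C1-N4 has made 44% of its change in bond order.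

What about the frame of the ring that carries the methyl group across? For the frame the calculation gives C5-N9 with a bond order of 1.55 and N4-N7 with a bond order of 1.24.

Where does the transition state stand between the two sides? I take the two bonds of the methyl carbon as the measure: on average the two forming and breaking bonds stand at 52% of their change in bond order. The verdict of the calculation: the transition state is central.

How do the two sides compare in energy? The calculation gives a reaction energy of -0.8 kcal/mol in electronic energy at B3LYP-D3/TZVP in the gas phase (between the molecules of the two sides, each as the data set optimised it on its own).

How high is the climb, then? For this methyl shift the calculation gives a barrier in electronic energy at B3LYP-D3/TZVP in the gas phase (above the reactant as the data set optimised it on its own) that comes to 62.6 kcal/mol. For the way back it gives a 63.3 kcal/mol reverse barrier in electronic energy at B3LYP-D3/TZVP in the gas phase (above the product as the data set optimised it on its own).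

Answer: a barrier of 62.6 kcal/mol in electronic energy at B3LYP-D3/TZVP in the gas phase (above the reactant as the data set optimised it on its own); a central transition state.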